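`C[Si](C)(C)/[CH:2]=[CH:1]\[CH:7]=[CH2:6].C[C:8]#[C:4]C#N>>C[Si](C)(C)[C@@H:2]1[CH:1]=[CH:7][CH2:6][C:4](C#N)=[C:8]1C`

`CO/[CH:2]=[CH:1]\[CH:7]=[CH2:6].C[C:8]#[C:4]C#N>>CO[C@H:2]1[CH:1]=[CH:7][CH2:6][C:4](C#N)=[C:8]1C`

Read from left to right, both reactions drawn here are of one class: each is a Diels-Alder reaction with an alkyne as the dienophile.

The trimethylsilyl member and the methoxy member share the alkyne partner, a four-carbon chain in which the triple bond C4-C8 carries a cyano group on C4 and a methyl group on C8. They also share the butadiene skeleton of the diene partner, with the carbons C2, C1, C7 and C6 in a row: C1-C2 and C6-C7 are drawn as double bonds, C7-C1 as a single bond, and C6 is a terminal methylene carbon. Two new bonds close a ring: C6-C4 forms and C2-C8 forms. Within that ring, C7-C1 rises to a double bond, C6-C7 drops to a single bond, C1-C2 drops to a single bond, and C4-C8 drops to a double bond. The one group that is changed stands on C2, an atom that gains a bond: a trimethylsilyl group, bound through silicon, in the trimethylsilyl member, and a methoxy group, bound through oxygen, in the methoxy member. Each product is a six-membered carbon ring with double bonds C1-C7 and C4-C8. In it, C6 is a ring methylene, C4 bears the cyano group, C8 bears the methyl group, and C2 is a stereocentre bearing the changed group.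

The barriers are given in electronic energy, all of them at B3LYP-D3(BJ)/def2-SVP; the geometries come from the gas phase for both media; both members' barriers are counted from the separated molecules; a gap is called only where it is larger than 1.0 kcal/mol.

In the gas phase the calculation gives 18.3 kcal/mol for the trimethylsilyl member and 20.1 kcal/mol for the methoxy member: the two lie 1.8 kcal/mol apart, and the trimethylsilyl member has the lower barrier.

For the trimethylsilyl member the barrier in a conductor-like polarizable continuum model of toluene is 18.2 kcal/mol, for the methoxy member it is 20.2 kcal/mol: the two lie 2.0 kcal/mol apart, and the trimethylsilyl member has the lower barrier.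

With the change of medium the trimethylsilyl member's barrier moves by -0.1 kcal/mol and the methoxy member's by +0.1 kcal/mol; with its sign, as the methoxy member's barrier less the trimethylsilyl member's, the gap reads +1.8 kcal/mol and then +2.0 kcal/mol: a move of 0.2 kcal/mol.

Across 210 counted pairs of 233 reactions in this class, a single barrier moves by a median of 0.3 kcal/mol, the gap of a pair by a median of 0.2 kcal/mol, signs left aside; eight of ten gaps stay within 0.5 kcal/mol; of the 135 pairs whose gap is called in the gas phase, the order in the conductor-like model of toluene is the same in 126, the reverse in none and too close to call in 9; this pair is among those counted.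

If a further pair of this class is in question, the gap in the gas phase carries over to the conductor-like model of toluene as it is, within 0.5 kcal/mol in eight cases of ten; a barrier by itself moves by 0.3 kcal/mol in the median, more than a gap (0.2 kcal/mol) but less than twice as far; how true the continuum model is lies outside these numbers.

For this pair the gap's move is 0.2 kcal/mol: within the 0.5 kcal/mol that covers eight cases of ten; the order of the two holds, with the trimethylsilyl member the lower in the gas phase as in the conductor-like model of toluene.

How often such an estimate holds was counted on some computed cases of the class; for further cases it may hold less often.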